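The bonds to be made and broken in `C[Si](C)(C)/[CH:6]=[CH:3]/[CH2:9][Si:8](F)(F)F>>C[Si](C)(C)[C@H:6]([CH:3]=[CH2:9])[Si:8](F)(F)F` both run to Si8: Si8-C6 forms and Si8-C9 breaks, and Si8 passes with its three fluorines from one end of a three-carbon chain to the other. The reactant is a neutral open-chain alkene whose chain runs C6, C3, C9. C6 and C3 are the two alkene carbons, and the double bond between them is drawn trans: C6 bears one hydrogen and a trimethylsilyl group, while C3 bears one hydrogen and the methylene carbon C9. C9 carries two hydrogens and holds Si8 in the reactant, and Si8, with its three fluorines, makes up a trifluorosilyl group. The carbon that receives Si8 is the one that already holds the trimethylsilyl group. C3, between the two ends, bears no silicon group. Along the chain, C3-C6 drops to a single bond and C9-C3 rises to a double bond. New in the product are a terminal vinyl group, made of C3 and C9, and a carbon C6 that bears both silicon groups, the vinyl group and one hydrogen; four different groups now stand on C6, and the drawing gives it one definite configuration. For this reaction's class there is a card (a summary in numbers, counted over reactions of one class), made from 34 reactions that we computed ourselves; as drawn, each is a 1,3-silyl shift of an allylsilane; all of them start from an allylsilane with an (E) group at position 3 and three fluorines on silicon. The level is ωB97M-V/def2-TZVP//B3LYP-D3(BJ)/def2-SVP in the gas phase, the energies are electronic, and a barrier counts from the minimum at the reactant end of the path. From 44.6 kcal/mol to 50.2 kcal/mol run the middle eight tenths of the card's barriers; the median of all is 47.0 kcal/mol. For a member left out, the estimate by the others' median lies 1.5 kcal/mol from its calculated barrier on the mean; it comes within two kcal/mol for 71% of the members. For this reaction the estimate, the median of the other members, is 47.0 kcal/mol. Calculated, this reaction's barrier is 43.1 kcal/mol. This reaction's barrier falls under the lower end of the span of eight of ten of the card's barriers. The estimate came out 3.9 kcal/mol too high, a miss larger than the card's mean error of 1.5 kcal/mol. At the saddle point, Si8-C6 spans 2.14 Å to 2.20 Å over the card's middle eight tenths, is estimated at 2.18 Å and calculated at 2.19 Å; Si8-C9 spans 2.15 Å to 2.23 Å over the card's middle eight tenths, is estimated at 2.21 Å and calculated at 2.15 Å.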